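Note to self: read the drawing before anything else. On the left stands `[BH3-:1][NH3+:3]`: B1 and N3 are bonded to each other and each carries three hydrogens, H1 among those on B1 and H3 among those on N3. Boron bears the formal minus charge, nitrogen the formal plus. Next to it stands `Cc1cccc(/[CH:2]=[N:9]/C)c1`: C2 and N9 share a double bond, C2 carries one hydrogen and the benzene ring, and N9 carries a methyl group. A second methyl group stands on that ring, meta to the ring carbon joined to C2. On the right stand `[BH2:1][NH2:3]` and `Cc1cccc([CH2:2][NH:9]C)c1`. The step drawn here, read from left to right, is a transfer of two hydrogens from an amine borane to an imine. H3 passes from N3 to N9, and H1 passes from B1 to C2. Two bonds break, H3-N3 and B1-H1, and two form, H3-N9 and H1-C2. C2-N9 drops to a single bond. In the boron product, B1 and N3 each carry two hydrogens and neither bears a formal charge. In the other product, C2 is a methylene carbon between the ring and N9, and N9 holds the former H3, C2 and its methyl group. The comparison is of electronic energies in the gas phase; the geometries come from B3LYP-D3(BJ)/def2-SVP and stay the same at both levels; by reaction energy is meant the difference between the separate, relaxed molecules of the two sides. The reaction energy of this step is -25.9 kcal/mol at M06-2X/def2-TZVP, -25.2 kcal/mol at ωB97M-V/def2-TZVP: the reaction energy shifts by +0.7 kcal/mol. Over 127 counted steps of this class, the shift has a median of +1.2 kcal/mol, eight of ten from +0.8 kcal/mol to +1.6 kcal/mol; among those counted, this step lies under that span. As to a further step of the class, add 1.2 kcal/mol to the value at M06-2X/def2-TZVP, and the result estimates its reaction energy at ωB97M-V/def2-TZVP, allowing 0.4 kcal/mol, that span's farthest reach from its median; what the margin covers is the shift's spread among the counted steps, not the error of either level. Worked on this step, -25.9 kcal/mol plus 1.2 kcal/mol makes -24.7 kcal/mol, against -25.2 kcal/mol at ωB97M-V/def2-TZVP, a gap of 0.5 kcal/mol, outside the margin.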